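`COC[C@@H:5](C)[C:9]#[N:3]`

Both members carry a cyano group on a stereogenic carbon, C5, which also bears a hydrogen and a methyl group. The methoxymethyl member is `COC[C@@H:5](C)[C:9]#[N:3]` and the isopropyl member is `CC(C)[C@@H:5](C)[C:9]#[N:3]`. In each, C5-C9 breaks and C5-N3 forms, and the cyano group ends up bound through nitrogen, as in `COC[C@@H:5](C)[C:9]#[N:3]>>COC[C@@H:5](C)[N+:3]#[C-:9]`. The three reacting atoms make up a three-membered ring at the saddle point. The group that varies sits directly on C5, the atom that takes part in both changing bonds. The ether oxygen of the methoxymethyl member is separated from C5 by one methylene carbon.

The forecaster pictured a saddle point in which C5 would carry partial positive charge and the cyanide unit partial negative charge. It reasoned that the barrier should depend on how well the groups on C5 support that charge. The branched alkyl group was expected to release electron density toward C5. The forecaster argued that the ether oxygen would pull density away through the methylene link, and that any through-space help from its lone pair would not make up for this. The isopropyl member was therefore expected to cross with less energy, by a moderate gap.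

An energy is now needed: barriers are counted from the minimum at the reactant end of the path; unless something else is named they are given in electronic energy, in the gas phase, at ωB97M-V/def2-TZVP//B3LYP-D3(BJ)/def2-SVP. At this level, the barrier of the isopropyl member and that of the methoxymethyl member lie 0.2 kcal/mol apart, which counts as about the same. On the ordering, the forecast that the isopropyl member would have the lower barrier does not hold: the barrier for the methoxymethyl member, 56.9 kcal/mol, and that for the isopropyl member, 57.1 kcal/mol, are about the same. On the size of the difference, the forecast of 2.0 kcal/mol for the gap by which the isopropyl member would lie below the other came out 2.2 kcal/mol too large.

The transition states come next, bond by bond. The breaking bond is the one to ask about at the outset, and the calculation gives that C5-C9 at the transition state of the isopropyl member, 1.91 Å, is longer than that bond at the transition state of the methoxymethyl member, 1.85 Å. For the forming bond, C5-N3 at the transition state of the methoxymethyl member, 1.85 Å, is shorter than that bond at the transition state of the isopropyl member, 1.89 Å. On the place along the path, the transition state is central in both members.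

The charges on the reacting atoms are the next thing to look at. They call for a definition: bond orders are Wiberg bond orders in the IAO basis and charges are IAO charges, at B3LYP-D3(BJ)/def2-SVP. By this measure the two members are about the same in the charge on C9 and the charge on C5, all at the transition state. Nitrogen is given separately, with a charge of -0.22 e on N3 at the transition state of the methoxymethyl member and a charge of -0.24 e on N3 at the transition state of the isopropyl member.

As for where the step ends, the calculation gives that the reaction energy in electronic energy between the minima at the two ends of the path at ωB97M-V/def2-TZVP//B3LYP-D3(BJ)/def2-SVP in the gas phase for the methoxymethyl member, 19.1 kcal/mol, and that for the isopropyl member, 19.0 kcal/mol, are about the same.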